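Look at the drawings with me, and keep both beside you throughout. The 3-methoxyphenyl member is `COc1cccc(CC[S@@H+:1][SiH2-:9])c1>>COc1cccc(CC[S:1][SiH3:9])c1`, and the cyclobutyl member is `C1CC(CC[S@H+:1][SiH2-:9])C1>>C1CC(CC[S:1][SiH3:9])C1`. What sits on the reacting atoms? Sulfur S1 carries a formal plus charge, the hydrogen H1 and the silicon Si9. Si9 carries a formal minus charge and two hydrogens of its own. On its remaining side, S1 leads into a chain of two methylene groups, and the end of that chain bears the one group that differs: 3-methoxyphenyl in one member, cyclobutyl in the other.

What has to happen between the two ends of each drawing? H1 moves from sulfur to silicon: Si9-H1 forms and S1-H1 breaks. And where is the change that was made? It stands on none of the reacting atoms and next to none of them, with two methylene carbons between it and S1. You now have three things to ask. Does a change at that distance reach the barrier? Does it reach the bonds at the saddle point? Does it reach the end of the step?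

Begin with the barrier. What follows is electronic energy at ωB97M-V/def2-TZVP on geometries from B3LYP-D3(BJ)/def2-SVP in the gas phase, with each barrier counted from the reactant at its lowest located minimum, wherever nothing else is named. In the calculation, from the 3-methoxyphenyl member to the cyclobutyl member the barrier in electronic energy above the reactant at its lowest located minimum at ωB97M-V/def2-TZVP//B3LYP-D3(BJ)/def2-SVP in the gas phase goes down by 1.5 kcal/mol, from 20.7 kcal/mol to 19.2 kcal/mol.

Now to the transition states. The bond orders are of Wiberg's kind, in the IAO basis and the charges are IAO charges, at B3LYP-D3(BJ)/def2-SVP. The varied group hangs on the sulfur side of the molecule, and that is the side to look at now. How long is S1-H1 at the saddle point? S1-H1 at the transition state of the 3-methoxyphenyl member, 1.66 Å, is longer than that bond at the transition state of the cyclobutyl member, 1.62 Å. And the sulfur atom itself? The charge on S1 at the transition state of the 3-methoxyphenyl member, -0.06 e, is more negative than that at the transition state of the cyclobutyl member, -0.03 e. Now move to the silicon end of the hydrogen's path: the two members are about the same in the Si9-H1 distance and the charge on H1, all at the transition state.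

How evenly do the two bonds change within each member? S1-H1 and Si9-H1 are about equally far along at the transition state of the 3-methoxyphenyl member, and at the transition state of the cyclobutyl member, Si9-H1 and S1-H1 are about equally far along. Where along the path does each saddle point stand? The transition state of the 3-methoxyphenyl member is late, and the transition state of the cyclobutyl member is central.

Where does the step end? The products are `COc1cccc(CCS[SiH3])c1` and `[SiH3]SCCC1CCC1`, each with three hydrogens on silicon and with both formal charges gone. For the step as a whole, the reaction energy in electronic energy between the reactant and the product, each at its lowest located minimum at ωB97M-V/def2-TZVP//B3LYP-D3(BJ)/def2-SVP in the gas phase for the 3-methoxyphenyl member, -44.8 kcal/mol, and that for the cyclobutyl member, -44.4 kcal/mol, are about the same.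

And the barriers at the level that supplied the geometries? The barrier in electronic energy above the reactant at its lowest located minimum at B3LYP-D3(BJ)/def2-SVP in the gas phase for the 3-methoxyphenyl member, 16.1 kcal/mol, and that for the cyclobutyl member, 15.5 kcal/mol, are about the same.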